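`[H]/N=[CH:9]/[NH:3]N`

Start with the ring of four reacting atoms at the saddle point: H3, H9, C9 and N3. Which molecule holds these atoms, and what does it become? You can read that from the step as drawn: `[H]/N=[CH:9]/[NH:3]N>>[H][H].N=[C:9]=[N:3]N`. The steps classed with this one are steps that start from one molecule, taken from two public data sets and computed anew; they share one pattern of bonds with it: a hydrogen-hydrogen bond forms, a carbon-hydrogen bond breaks, a hydrogen-nitrogen bond breaks and a carbon-nitrogen single bond becomes a double bond. For the class it counts which bonds change and which of them share an atom, nothing else in the molecule; no member has more than 8 non-hydrogen atoms.

Take the reactant along its length. You have an open chain of one carbon and three nitrogens. At one end stands an imine nitrogen bearing a hydrogen, joined by a double bond to C9. What else does C9 carry? It bears H9 and a single bond to N3. And N3? It bears H3 and a single bond to a terminal amino group. H9 and H3 therefore stand on two atoms that are bonded to each other.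

Which bonds change? C9-H9 breaks, and N3-H3 breaks. H3-H9 forms, and it makes up one product on its own, a hydrogen molecule. N3-C9 rises to a double bond in the other product. Neither C9 nor N3 now bears a hydrogen: C9 bears two double bonds, one to the imine nitrogen and one to N3.

Both barriers count from the minimum at the reactant end of the path, at B3LYP-D3(BJ)/def2-SVP, with geometries and harmonic frequencies of that level, as an ideal gas at 298.15 K and 1 atm; in this class one molecule passes through the saddle point. From electronic to Gibbs free energy a barrier adds three changes: zero-point energy, thermal enthalpy, and entropy times minus the temperature. In electronic energy the barrier is 79.6 kcal/mol, in free energy 72.9 kcal/mol: this step's correction comes to -6.7 kcal/mol. The class is counted over 50 steps: their median correction is -7.0 kcal/mol, and four in five of them fall between -8.6 kcal/mol and -6.2 kcal/mol; the step told here lies inside that range. Taking 7.0 kcal/mol off the electronic barrier of each of these steps gave the one in free energy to within 1.6 kcal/mol in at least four cases in five: the margin to keep. Here: 72.6 kcal/mol with the median correction, 72.9 kcal/mol by the calculation: 0.3 kcal/mol apart, inside the margin.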